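How high is the barrier in `C[N+:5](=[CH2:2])[N-:8]C(=O)C(F)(F)F.O=C(C(F)(F)F)[CH:6]=[CH2:7]>>C[N:5]1[CH2:2][CH2:7][C@H:6](C(=O)C(F)(F)F)[N:8]1C(=O)C(F)(F)F`, and how far have the new bonds come at the top of it?

The first thing the forecaster thought was that the trifluoroacetyl group on N8 should draw the nitrogen lone pair into its carbonyl. Before we follow that thought, let us read the drawing together, atom by atom. As drawn, from left to right, this step is a 1,3-dipolar cycloaddition of an azomethine imine to an alkene. Partner A is `[CH2:2]=[N+:5](C)[N-:8]C(=O)C(F)(F)F`, which bears C2, N5 and N8, and partner B is `[CH2:7]=[CH:6]C(=O)C(F)(F)F`, which bears C6 and C7. In partner A, C2 is a methylene carbon on N5, N5 also carries a methyl group, and N8 carries the trifluoroacetyl group. In partner B, C7 is the terminal methylene carbon of the double bond, and C6 carries the trifluoroacetyl group as a ketone. Two bonds form, C2-C7 and N8-C6. C2-N5 drops to a single bond, and C7-C6 drops to a single bond. The product carries a five-membered ring that holds two neighbouring nitrogen atoms.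

Now back to the forecaster, who had only this drawing to go on. With its lone pair tied up, the dipole would be a weak nucleophile. The forecaster reasoned that the alkene would be strongly electron-poor as well. Both partners should then be deactivated toward each other, and that mismatch should raise the barrier.

The next thing to settle was which end of each partner would act. The forecaster mistook C2 for the nucleophilic end of the dipole, which in an azomethine imine is the terminal nitrogen, N8, and reasoned that C7 should be the electrophilic end of the alkene. From that supposed polarization, the C2-C7 bond was expected to be well advanced at the transition state. N8-C6 should lag considerably, since it joins the acylated nitrogen to the carbon that carries the carbonyl.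

One more question remained, namely where the transition state would sit along the path. The forecaster reasoned that the step should be fairly exothermic, with two sigma bonds replacing pi bonds. Such a step should have an early transition state, with both bonds still long and the ring still open.

Now let us set those thoughts aside and turn to the calculation. Unless something else is named, an energy here is an enthalpy at ωB97M-V/def2-TZVP on geometries from B3LYP-D3(BJ)/def2-SVP in the gas phase and a barrier is counted from the separated molecules. The transition state computed for this step is the exo one. Start with the separated partners and their frontier orbitals. The orbital ladder places the HOMO of partner A at -6.7 eV at B3LYP-D3(BJ)/def2-SVP and the LUMO of partner A at -2.2 eV at B3LYP-D3(BJ)/def2-SVP. Beside them stand the HOMO of partner B at -7.9 eV at B3LYP-D3(BJ)/def2-SVP and the LUMO of partner B at -2.7 eV at B3LYP-D3(BJ)/def2-SVP. Pairing the orbitals across the two molecules, the gap from the HOMO of partner B to the LUMO of partner A at B3LYP-D3(BJ)/def2-SVP, 5.7 eV, is larger than the gap from the HOMO of partner A to the LUMO of partner B at B3LYP-D3(BJ)/def2-SVP, 4.0 eV.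

Next, climb to the saddle point and take a ruler to the two forming bonds. The optimised structure there has C2-C7 measuring 2.24 Å at the transition state. The forecast of 2.12 Å for C2-C7 came out 0.12 Å too short, which counts as a hit. At the nitrogen end, the same structure has N8-C6 measuring 2.43 Å. The forecast of 2.50 Å for N8-C6 came out 0.07 Å too long, which counts as a hit. For scale, look at the closed ring, which has C2-C7 measuring 1.54 Å at the product end of the path and N8-C6 measuring 1.48 Å.

A second scale comes from bond orders: the bond orders are of Wiberg's kind, in the IAO basis, at B3LYP-D3(BJ)/def2-SVP. For the two forming bonds, the saddle point shows a C2-C7 bond order of 0.32 at the transition state and an N8-C6 bond order of 0.19. The two bonds drawn double in the reactants show a C2-N5 bond order of 1.44 and a C7-C6 bond order of 1.59. Set against the whole path, C2-C7 stands at 32% of its change in bond order, and N8-C6 stands at 20% of its change in bond order. On average the two forming bonds stand at 26% of their change in bond order. The blind forecast that the transition state would be early holds: the transition state is early.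

With the geometry in hand, we can turn to the energies. Between the two ends of the step lies a reaction energy of -41.2 kcal/mol at ωB97M-V/def2-TZVP//B3LYP-D3(BJ)/def2-SVP in the gas phase, in enthalpy, between the separate, relaxed molecules of the two sides. What does it cost to reach the saddle point? Pull the two partners apart at that geometry, and ask what its new shape costs each of them. The electronic distortion energy of partner A at B3LYP-D3(BJ)/def2-SVP in the gas phase, 19.9 kcal/mol, is larger than that of partner B, 4.7 kcal/mol. Let the two distorted partners feel each other again, and the calculation reports an electronic interaction energy of -20.1 kcal/mol between the two distorted partners at the transition state at B3LYP-D3(BJ)/def2-SVP in the gas phase. The 19.9 kcal/mol of electronic energy to distort partner A, the 4.7 kcal/mol of electronic energy to distort partner B and the electronic interaction energy of -20.1 kcal/mol between them add up to the barrier of 4.5 kcal/mol in electronic energy above the separated molecules at B3LYP-D3(BJ)/def2-SVP in the gas phase. For the height you asked about, the calculation gives a barrier of 11.6 kcal/mol at ωB97M-V/def2-TZVP//B3LYP-D3(BJ)/def2-SVP in the gas phase, in enthalpy, above the separated molecules. The blind forecast of 15.0 kcal/mol for the barrier in enthalpy above the separated molecules at ωB97M-V/def2-TZVP//B3LYP-D3(BJ)/def2-SVP in the gas phase came out 3.4 kcal/mol too high.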